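In `N#C[C:1]1=[CH:4]CCC1=O.FC(F)(F)[C:8](=[O:9])[O:2][OH:5]>>N#C[C@:1]12C(=O)CC[C@H:4]1[O:5]2.FC(F)(F)[C:8]([OH:9])=[O:2]` the bonds to be made are C1-O5, C4-O5 and H5-O9, and the bonds to be broken are O5-H5 and O5-O2. The step drawn here, read from left to right, is an epoxidation of an alkene by a peracid (the Prilezhaev reaction).

The alkene is `N#C[C:1]1=[CH:4]CCC1=O`, a five-membered carbon ring that holds a ketone, and its double bond is C1-C4. C1 carries a cyano group and is bonded to the ketone carbon of the ring, and it has no hydrogen. C4 carries one hydrogen and is bonded to a ring methylene group; two methylene groups link C4 to the ketone carbon. The peracid is `FC(F)(F)[C:8](=[O:9])[O:2][OH:5]`. C8 carries a trifluoromethyl group, a double bond to O9 and a single bond to O2. O2 is joined to O5, and O5 carries H5. Along the chain from H5 to O9 lie O5, O2 and C8.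

O5 is the oxygen that goes to the alkene. The O5-O2 bond breaks, C1-O5 and C4-O5 form, and C1-C4 drops to a single bond. On the peracid side, the O5-H5 bond breaks and the H5-O9 bond forms. At C8, O2-C8 rises to a double bond and C8-O9 drops to a single bond. The cyano group, the ketone and the trifluoromethyl group are drawn unchanged on both sides.

The new feature of `N#C[C@@:1]12[O:5][C@@H:4]1CCC2=O` is a three-membered ring of C1, C4 and O5, fused to the five-membered ring: C1 now bears O5 beside its cyano group, and C4 bears O5 beside its hydrogen. The other product, `[O:2]=[C:8]([OH:9])C(F)(F)F`, is trifluoroacetic acid, with the former H5 on O9 and O2 as its carbonyl oxygen.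

Barriers from the separated molecules, in electronic energy, in the gas phase, on geometries optimised at B3LYP-D3(BJ)/def2-SVP. This step's barrier reads 12.3 kcal/mol at B3LYP-D3(BJ)/def2-SVP and 14.9 kcal/mol at B3LYP-D3(BJ)/def2-TZVP, a move by +2.6 kcal/mol. Its class, 149 steps computed alike, has a median of +1.9 kcal/mol for that change, with eight of ten from +0.8 kcal/mol to +3.1 kcal/mol: this step lies inside that span. Add the class's median to a barrier at B3LYP-D3(BJ)/def2-SVP: in eight of ten or more of these steps the sum lay within 1.2 kcal/mol of the barrier at B3LYP-D3(BJ)/def2-TZVP; on a next step of the class allow for as much. Tried on this step: 14.2 kcal/mol expected, 14.9 kcal/mol found at B3LYP-D3(BJ)/def2-TZVP: off by 0.7 kcal/mol, inside the allowance.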